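At what point of its path does the saddle point of the step `[CH:3]#[N+:8][CH2-:9].C[C:6]#[C:2]C(F)(F)F>>C[C:6]1=[C:2](C(F)(F)F)[CH:3]=[N:8][CH2:9]1` lie, how does that point go with the reaction energy, and where does it stand among the steps of its class?

Two new bonds have to be made, C3-C2 and C9-C6, and no bond has to be broken outright: C2-C6 is a triple bond in the alkyne and a double bond in the product, and N8-C9 is drawn single on both sides. Each new bond joins an end of the one molecule to a carbon of the other. The step drawn here, read from left to right, is a 1,3-dipolar cycloaddition of a nitrile ylide to an alkyne.

The nitrile ylide, `[CH:3]#[N+:8][CH2-:9]`, is a chain of three heavy atoms. C3 stands at one end and carries one hydrogen; it is joined by a triple bond to N8, the middle atom, which bears a formal positive charge and no hydrogen. C9 stands at the other end, a methylene carbon with a formal negative charge, joined to N8 by a single bond. The alkyne, `C[C:6]#[C:2]C(F)(F)F`, has a substituent on each of its two triple-bonded carbons and no hydrogen on either. C6 carries a methyl group. C2 carries a trifluoromethyl group, and the three fluorine atoms stand on the carbon attached to C2.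

The labels pair the atoms as follows: C3, the carbon with one hydrogen, is joined to C2, the carbon with the trifluoromethyl group, and C9, the methylene carbon, is joined to C6, the carbon with the methyl group. The drawn product, `C[C:6]1=[C:2](C(F)(F)F)[CH:3]=[N:8][CH2:9]1`, is a neutral molecule. Its five-membered ring holds four carbons and one nitrogen. Going round it one meets C6, C2, C3, N8 and C9, and C9 closes back onto C6. C2 and C6 are doubly bonded here and keep their groups, which stand on adjacent ring atoms. C3 still carries its hydrogen and is doubly bonded to N8. C9 still carries two hydrogens and stands between N8 and C6. N8 carries no hydrogen and no formal charge in the product, and C9 carries no formal charge either.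

Counted from the complex of the two partners, the energies are electronic, at B3LYP-D3(BJ)/def2-SVP in the gas phase; how far a bond has come is measured by the share made of its change in Wiberg bond order from end to end of the path. 9.8 kcal/mol is the barrier, -88.8 kcal/mol the reaction energy. At the saddle point C3-C2 measures 2.39 Å (bond order 0.20) and C9-C6 measures 2.59 Å (bond order 0.18). There the two forming bonds have come 18% of their way on the mean; in its class, 46 steps computed alike, the median is 16% and eight of ten lie between 14% and 20%: this step lies inside that span. These steps split at their median reaction energy, -91.5 kcal/mol: the more downhill half has its saddle points at a median of 16%, the other half at 17%: in this class the two halves do not part clearly; this step is of the less downhill half. Taken class by class, 87 classes computed alike: the classes' saddle points lie at a median of 27% in the third with the most downhill median reaction energies (-107.9 kcal/mol to -31.5 kcal/mol), 39% in the middle third, 51% in the third at the uphill end (-9.5 kcal/mol to +39.7 kcal/mol); this step's class, at -91.5 kcal/mol, belongs to the first third; for related steps textbooks know this direction, the more downhill the earlier the saddle point, as the Hammond postulate.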